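The bonds to make in `C=C/[CH:3]=[N+:9](/C)[CH2-:2].C[C:8]#[C:4]c1ccco1>>C=C[C@@H:3]1[N:9](C)[CH2:2][C:4](c2ccco2)=[C:8]1C` are C3-C8 and C2-C4, and as drawn no bond has to break outright. Reading the left side: C3 carries the vinyl group and one hydrogen and is double-bonded to N9, which holds the formal positive charge and a methyl group. N9 is also bonded to C2, a methylene end with the formal negative charge. The partner `C[C:8]#[C:4]c1ccco1` has the triple bond C8-C4, with a methyl group on C8 and a furyl group on C4. So the ends of the chain C3, N9, C2 go onto the ends of the triple bond: C3 onto C8, C2 onto C4.

As drawn, from left to right, this step is a 1,3-dipolar cycloaddition of an azomethine ylide to an alkyne.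

The right side holds a new five-membered ring. Its members are N9, C2, C4, C8 and C3, in that order around the ring. C3-N9 drops to a single bond and C8-C4 drops to a double bond, so the ring keeps one carbon-carbon double bond, between C4 and C8. On that side C3 still carries the vinyl group and its hydrogen, C8 its methyl group, C4 its furyl group and N9 its methyl group. Both formal charges are gone.

Conventions for these notes: unless something else is named, an energy here is an electronic energy at B3LYP-D3(BJ)/def2-SVP in the gas phase and a barrier is counted from the complex of the two partners. Also, the bond orders are of Wiberg's kind, in the IAO basis.

Look at the atom pairs C3 with C8 and C2 with C4: the point at 3% of the stretch of the path in which the bonds change has an electronic energy at B3LYP-D3(BJ)/def2-SVP in the gas phase of 4.8 kcal/mol above the complex of the two partners, with 2.90 Å for C3-C8 (bond order 0.05), 2.77 Å for C2-C4 (0.07).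

Where does the transition state lie? The transition state lies at 30% of the stretch of the path in which the bonds change.

How high is it? The calculation gives a barrier that comes to 6.8 kcal/mol above the complex of the two partners, in electronic energy at B3LYP-D3(BJ)/def2-SVP in the gas phase. Beside it stands a barrier that comes to 7.4 kcal/mol above the complex of the two partners, in electronic energy at ωB97M-V/def2-TZVP//B3LYP-D3(BJ)/def2-SVP in the gas phase.

How far have the two forming bonds come at that spot, and does that count as early or late? Early or late is judged here by the bond orders: on average the two forming bonds have come 19% of their way at the transition state (early under 40%, late over 60%), which makes it early; the place on the way, in per cent of the stretch, is a second measure.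

As a plain statement on the shape, the path runs in one stage.

Back to the same atom pairs, C3 with C8 and C2 with C4: the point at 52% of the stretch of the path in which the bonds change has an electronic energy at B3LYP-D3(BJ)/def2-SVP in the gas phase of 1.1 kcal/mol above the complex of the two partners, with 2.32 Å for C3-C8 (bond order 0.41), 2.06 Å for C2-C4 (0.55). At 52% of that stretch the path is not yet at its end: the energy there lies 69.3 kcal/mol above the minimum at the product end of the path. The step has a reaction energy that comes to -68.2 kcal/mol between the minima at the two ends of the path, in electronic energy at B3LYP-D3(BJ)/def2-SVP in the gas phase.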